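`CO[C@:3]12[CH:5]=[CH:7][C@H:1]([O:10][C:8]1=O)[CH:11]=[C:6]2C(F)(F)F`

What becomes of the bonds C3-C8 and C1-O10 in this reaction: `CO[C@:3]12[CH:5]=[CH:7][C@H:1]([O:10][C:8]1=O)[CH:11]=[C:6]2C(F)(F)F>>CO[c:3]1[cH:5][cH:7][cH:1][cH:11][c:6]1C(F)(F)F.O=[C:8]=[O:10]`?

As drawn, from left to right, this step is a retro-Diels-Alder loss of carbon dioxide from the bicyclic adduct of a 2-pyrone and an alkyne.

What is the molecule on the left? It is one neutral molecule of three six-membered rings, which share two bridgehead carbons and the three bridges between them. The bridgehead carbons are C3 and C1. One bridge is C5-C7, drawn as a double bond. A second is C6-C11, also drawn as a double bond. The third is the ester link of C8 and O10, in which C8 carries a carbonyl oxygen as well.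

What stands on the right? There are two molecules. One is a benzene ring built from the six carbons C3, C5, C7, C1, C11 and C6. The other is carbon dioxide, in which C8 holds O10 and the former carbonyl oxygen.

Which bonds are gone, and which are new? C3-C8 breaks, and C1-O10 breaks. Atoms that stand apart on the left stay unjoined on the right, and the new bonding lies between atoms already linked. O10-C8 rises to a double bond. C3-C5, C3-C6, C7-C1 and C1-C11 gain double-bond character as bonds of the benzene ring. C5-C7 and C6-C11, drawn double on the left, are bonds of that same ring on the right.

What sits at the reacting atoms? C3 carries a methoxy group, and C6, its neighbour, carries the trifluoromethyl group. C1, C5, C7 and C11 each carry one hydrogen.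

Electronic energies in the gas phase are used throughout; each reaction energy is taken between the separate, relaxed molecules of the two sides; one set of geometries, optimised at B3LYP-D3(BJ)/def2-SVP, serves both levels.

The reaction energy of this step is -55.0 kcal/mol at B3LYP-D3(BJ)/def2-SVP, -60.7 kcal/mol at B3LYP-D3(BJ)/def2-TZVP; the shift is -5.7 kcal/mol.

Among the 367 steps counted for this class, the same change of level shifts the reaction energy by -5.2 kcal/mol in the median, by -6.1 kcal/mol to -4.8 kcal/mol in eight of ten; this step is among those counted and lies inside that span.

As to a further step of the class, take 5.2 kcal/mol off its reaction energy at B3LYP-D3(BJ)/def2-SVP to estimate the one at B3LYP-D3(BJ)/def2-TZVP; 0.9 kcal/mol is the margin (how far that span reaches from its median); the margin tells how well the one level can stand in for the other in this class, not how accurate either is.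

For this step the rule yields -55.0 kcal/mol less 5.2 kcal/mol, that is -60.2 kcal/mol; at B3LYP-D3(BJ)/def2-TZVP the calculation gives -60.7 kcal/mol, a gap of 0.5 kcal/mol, inside the margin. B3LYP-D3(BJ)/def2-TZVP puts this step's reaction energy too low: on the same geometries ωB97M-V/def2-TZVP gives -50.9 kcal/mol.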